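What becomes of the atoms when this nitrone meets this aldehyde?

Let us set the two sides down. On the left stand `CC[N+:2](=[CH2:6])[O-:4]` and `CC(C)(Br)[CH:8]=[O:1]`, and on the right stands `CC[N:2]1[CH2:6][O:1][C@H:8](C(C)(C)Br)[O:4]1`. The step drawn here, read from left to right, is a 1,3-dipolar cycloaddition of a nitrone to a carbonyl group.

Start with what sits on and next to the reacting atoms. In the nitrone, N2 carries an ethyl group and the formal positive charge, O4 carries the formal negative charge, and C6 is a methylene end, joined to N2 by a double bond. In the aldehyde, C8 bears one hydrogen and is joined to O1 by a double bond. The group on C8 is a carbon that bears a bromine atom and two methyl groups.

Now compare the two sides. Two bonds are new on the product side: C6-O1 joins the methylene end to the carbonyl oxygen, and O4-C8 joins the nitrone oxygen to the carbonyl carbon. Both drawn double bonds are gone: C6-N2 drops to a single bond, and O1-C8 drops to a single bond. The product is one molecule with a five-membered ring made of N2, C6, O1, C8 and O4. Its drawing has no formal charges. C8 is a stereocentre there, drawn as one configuration.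

Energies, geometries and harmonic frequencies alike come from B3LYP-D3(BJ)/def2-SVP, gas phase; for both reaction energies the reactant side's energy is taken off the product side's: a difference between the separate, relaxed molecules of the two sides; throughout this class two molecules become one; 298.15 K, every species an ideal gas at 1 atm. For this step the calculation gives a reaction energy of -19.0 kcal/mol in electronic energy and of -1.0 kcal/mol in free energy: its correction is +18.0 kcal/mol. +14.9 kcal/mol is the entropy term by itself: two freely moving molecules have become one, which trades translation and rotation for vibration; beside the entropy term stands +3.1 kcal/mol of zero-point energy and thermal enthalpy. For the 22,021 computed steps of whatever class in which two molecules become one, the largest with 28 non-hydrogen atoms, the corrections centre on a median of +18.1 kcal/mol, with four in five between +16.1 kcal/mol and +19.7 kcal/mol; for a similar step of a class not counted here: add 18.1 kcal/mol to its electronic reaction energy; margin 2.0 kcal/mol. That count is mostly of cycloadditions, though, and a whole class of any kind can lie outside its margin, often at about 15 kcal/mol. For the 36 steps counted in this class alone the correction has a median of +18.1 kcal/mol and spans +17.3 kcal/mol to +18.7 kcal/mol in four cases of five; this step's own correction lies inside that range. With the class known, add 18.1 kcal/mol to a further step's electronic reaction energy to get the one in free energy, with a margin of 0.8 kcal/mol, as far as that range reaches from the median; a margin here is on the correction alone, not on the reaction energy's own accuracy. On this step the coarser rule gives -0.9 kcal/mol against -1.0 kcal/mol computed: 0.1 kcal/mol apart, inside the coarser rule's margin of 2.0 kcal/mol. By the class's rule the estimate is -19.0 kcal/mol plus 18.1 kcal/mol, or -0.9 kcal/mol: a gap of 0.1 kcal/mol to the computed -1.0 kcal/mol, inside that rule's margin of 0.8 kcal/mol; the two estimates are equally close.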